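Read from `Cl[C:9]#[N+:8][O-:7].C[C:3](C)=[S:6]>>C[C:3]1(C)[O:7][N:8]=[C:9](Cl)[S:6]1`, C9-S6 and O7-C3 are the bonds to be made, while C9-N8 drops to a double bond and S6-C3 drops to a single bond.

As drawn, from left to right, this step is a 1,3-dipolar cycloaddition of a nitrile oxide to a thiocarbonyl group.

On the left, `[O-:7][N+:8]#[C:9]Cl` is the nitrile oxide: chlorine is bonded to C9, C9 is triply bonded to N8, and N8 is bonded to O7, with a formal positive charge on N8 and a formal negative charge on O7. Its partner, `C[C:3](C)=[S:6]`, is the thiocarbonyl compound, in which C3 carries two methyl groups and is doubly bonded to S6. On the right stands a single molecule, `C[C:3]1(C)[O:7][N:8]=[C:9](Cl)[S:6]1`, a five-membered ring of C3, O7, N8, C9 and S6 with no formal charge on any atom. In this product C3 carries O7, S6 and the two methyl groups, and C9 carries chlorine, S6 and N8.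

The two levels differ in how the energy is computed, not in the structures: the geometries are those of B3LYP-D3(BJ)/def2-SVP; electronic energies in the gas phase are used throughout; by reaction energy is meant the difference between the separate, relaxed molecules of the two sides. At B3LYP/def2-SVP this step's reaction energy is -42.6 kcal/mol; at B3LYP-D3(BJ)/def2-SVP it is -49.1 kcal/mol, a shift of -6.5 kcal/mol. Over 71 counted steps of this class, the median shift is -6.8 kcal/mol and eight of ten fall between -7.9 kcal/mol and -5.3 kcal/mol; among those counted, this step lies inside that span. Given a further step of the class, take 6.8 kcal/mol off the value at B3LYP/def2-SVP, and the result estimates that step's reaction energy at B3LYP-D3(BJ)/def2-SVP, with a margin of 1.5 kcal/mol (how far that span reaches from its median); that margin is on the change of level alone. On this step: -42.6 kcal/mol less 6.8 kcal/mol gives -49.4 kcal/mol; the calculation at B3LYP-D3(BJ)/def2-SVP has -49.1 kcal/mol, a gap of 0.3 kcal/mol, inside the margin. B3LYP-D3(BJ)/def2-SVP puts this step's reaction energy too high: on the same geometries ωB97M-V/def2-TZVP gives -57.1 kcal/mol.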